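The question is how high the barrier of `CCC(=O)[N-:9][N+:7](C)=[CH2:6].C[Se][CH:3]=[CH2:5]>>CCC(=O)[N:9]1[N:7](C)[CH2:6][C@H:3]([Se]C)[CH2:5]1` is, how long the forming bonds are at the transition state, and what that transition state looks like.

The forecaster could see the structures, the bonds that change, the level and the medium, and it could see no number of the calculation. As drawn, from left to right, this step is a 1,3-dipolar cycloaddition of an azomethine imine to an alkene. Partner A is `[CH2:6]=[N+:7](C)[N-:9]C(=O)CC`, which bears C6, N7 and N9, and partner B is `[CH2:5]=[CH:3][Se]C`, which bears C3 and C5. In partner A, N9 carries the negative formal charge and an acyl group. N7 carries the positive formal charge and a methyl group, and C6 is the methylene end doubly bonded to N7. In partner B, C3 bears the methylseleno group and C5 is the terminal methylene. Two bonds form, C6-C3 and N9-C5. C6-N7 drops to a single bond, and C3-C5 drops to a single bond. The product `CCC(=O)N1C[C@@H]([Se]C)CN1C` holds a five-membered ring.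

From these structures the forecaster reasoned that natural polarity would pair C5 with C6. It judged the drawn pairing of C3 with C6 and C5 with N9 to be the less favourable regiochemistry, and it expected a barrier somewhat above that of a well-matched addition. The forecaster reasoned that polarizable selenium should stabilize charge developing at C3. It expected N9-C5 to be somewhat further on, and it expected C6-C3 at the substituted carbon to stay longer. The forecaster concluded that the transition state would be central, since the mismatched regiochemistry should keep the ring closure from pushing it early.

Along the path the bonds change in one stage. On this exo path the saddle point has a single imaginary frequency of 376i cm-1. Within that mode, C6-C3 makes up 74% of the stretching of the two forming bonds in the imaginary mode, and N9-C5 makes up 26% of the stretching of the two forming bonds in the imaginary mode.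

Now the geometry of the saddle point. The optimised structure has C6-C3 measuring 2.25 Å at the transition state. The forecast of 2.28 Å for C6-C3 came out 0.03 Å too long, which counts as a hit. The other forming bond comes with N9-C5 measuring 2.22 Å. For this bond, the forecast of 2.15 Å for N9-C5 came out 0.07 Å too short, which counts as a hit. The closed ring then has C6-C3 measuring 1.54 Å at the product end of the path and N9-C5 measuring 1.47 Å.

Next comes the energy. Here the level is PBE0-D3(BJ)/def2-TZVP//B3LYP-D3(BJ)/def2-SVP in the gas phase, energies are told in electronic energy with zero-point energy and a barrier is measured from the complex of the two partners, save where something else is named. For the cost of reaching the saddle geometry from the free partners, the 14.8 kcal/mol of electronic energy to distort partner A, the 7.9 kcal/mol of electronic energy to distort partner B and the electronic interaction energy of -14.7 kcal/mol between them add up to the barrier of 8.0 kcal/mol in electronic energy above the separated molecules at B3LYP-D3(BJ)/def2-SVP in the gas phase. Counted from the complex instead, the calculation arrives at a 13.8 kcal/mol barrier in electronic energy with zero-point energy above the complex of the two partners at PBE0-D3(BJ)/def2-TZVP//B3LYP-D3(BJ)/def2-SVP in the gas phase. The blind forecast of 16.0 kcal/mol for the barrier in electronic energy with zero-point energy above the complex of the two partners at PBE0-D3(BJ)/def2-TZVP//B3LYP-D3(BJ)/def2-SVP in the gas phase came out 2.2 kcal/mol too high. Beyond the saddle point lies the product, with a reaction energy of -38.2 kcal/mol in electronic energy with zero-point energy between the minima at the two ends of the path at PBE0-D3(BJ)/def2-TZVP//B3LYP-D3(BJ)/def2-SVP in the gas phase.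

What remains is the look of the transition state. By bond order is meant the Wiberg bond order in the IAO basis, by charge the IAO charge, at B3LYP-D3(BJ)/def2-SVP. The two new bonds stand with a C6-C3 bond order of 0.35 at the transition state and an N9-C5 bond order of 0.31. The two old bonds stand with a C6-N7 bond order of 1.40 and a C3-C5 bond order of 1.56. C6-C3 has covered 36% of the way to its product bond order, and N9-C5 has covered 32% of the way to its product bond order. On average the two forming bonds stand at 34% of their change in bond order. Turning to the position of the saddle point on the path, the blind forecast that the transition state would be central does not hold: the saddle point is early.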